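`C/[N:8]=[N+:7](\C)[N-:2]C(=O)C(F)F.[CH:4]#[CH:6]`

Reading the drawing, a methyl group sits on N8, a second methyl group on N7 and a difluoroacetyl group on N2, while C4 and C6 carry one hydrogen each: `C/[N:8]=[N+:7](\C)[N-:2]C(=O)C(F)F.[CH:4]#[CH:6]>>C[N:8]1[N:7](C)[N:2](C(=O)C(F)F)[CH:6]=[CH:4]1`. As drawn, from left to right, this step is a 1,3-dipolar cycloaddition of an azimine to an alkyne.

The azimine is an open chain of three nitrogens, N8, N7 and N2. N8 is joined to N7 by a double bond. N7 is the middle nitrogen and carries the formal plus charge, and N2 carries the formal minus charge. The two ends of the chain are the reacting ends: N8 with its methyl group and N2 with its acyl group. The carbonyl carbon of that acyl group is bonded straight to N2, and the two fluorines sit on the next carbon along, which also bears one hydrogen. The partner is acetylene, the bare alkyne: C4 and C6 are joined by a triple bond and carry nothing beyond their hydrogens.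

Two bonds form: N8-C4 and N2-C6. N8-N7 drops to a single bond, and the C4-C6 triple bond drops to a double bond. The product `C[N:8]1[CH:4]=[CH:6][N:2](C(=O)C(F)F)[N:7]1C` is new in its five-membered ring: three nitrogens in a row, closed by the two alkyne carbons, with no formal charge left on N7 or N2. C4 and C6 each now bear one nitrogen and still hold their hydrogens, and the ring double bond lies between them.

Gas phase, electronic energies, barriers from the separated molecules; the geometries come from B3LYP-D3(BJ)/def2-SVP. This step's barrier is 6.0 kcal/mol at B3LYP-D3(BJ)/def2-SVP and 11.3 kcal/mol at B3LYP-D3(BJ)/def2-TZVP: it moves by +5.3 kcal/mol. Of its class 255 steps are computed alike: for them that move has a median of +5.2 kcal/mol, and eight of ten lie between +3.7 kcal/mol and +6.3 kcal/mol: this step lies inside that span. A next step of this class computed alike: its barrier at B3LYP-D3(BJ)/def2-SVP plus the class's median, give or take 1.5 kcal/mol, is what to expect at B3LYP-D3(BJ)/def2-TZVP: it held in eight of ten or more of these steps. This step's own sum, 11.2 kcal/mol, misses its barrier at B3LYP-D3(BJ)/def2-TZVP by 0.1 kcal/mol: within the allowance.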